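One thing differs between the two structures: the carbon attached to sulfur carries two ethyl groups in `CCC(CC)[SH+][SiH2-]` and two 4-bromophenyl groups in `[SiH2-][SH+]C(c1ccc(Br)cc1)c1ccc(Br)cc1`. Everything else is the same: the sulfur with its hydrogen and its positive formal charge, and the silicon with its two hydrogens and its negative formal charge.

What happens to these atoms? The ethyl member is drawn as `CCC(CC)[S@@H+:9][SiH2-:4]>>CCC(CC)[S:9][SiH3:4]`, the 4-bromophenyl member as `Brc1ccc(C(c2ccc(Br)cc2)[S@H+:9][SiH2-:4])cc1>>Brc1ccc(C(c2ccc(Br)cc2)[S:9][SiH3:4])cc1`. In both, H9 leaves S9 and ends on Si4: S9-H9 breaks and Si4-H9 forms in the same step, and the two formal charges are gone in the product.

Where does the change sit relative to these bonds? The carbon carrying the two groups is bonded to S9, and it gains no bond and loses none. Between the varied groups and S9 stands that one carbon, and S9 is an atom that loses a bond.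

Three things are open. How high is the barrier in each member? How do the transition states compare at S9 and at Si4? Where does each step end?

The barrier comes first. For the energies below, unless something else is named, an energy here is an electronic energy at ωB97M-V/def2-TZVP on geometries from B3LYP-D3(BJ)/def2-SVP in the gas phase and a barrier is counted from the reactant at its lowest located minimum. In the calculation, from the ethyl member to the 4-bromophenyl member the barrier in electronic energy above the reactant at its lowest located minimum at ωB97M-V/def2-TZVP//B3LYP-D3(BJ)/def2-SVP in the gas phase goes down by 2.2 kcal/mol, from 20.0 kcal/mol to 17.8 kcal/mol.

What do the two transition states look like? Bond orders are Wiberg bond orders in the IAO basis and charges are IAO charges, at B3LYP-D3(BJ)/def2-SVP. The varied carbon stands on S9. The bond to ask about next is S9-H9, and then Si4-H9. How far has each come in its own member? Si4-H9 and S9-H9 are about equally far along at the transition state of the ethyl member, and Si4-H9 and S9-H9 are about equally far along at the transition state of the 4-bromophenyl member. Along the path, the transition state is central in both members. Set side by side, the two members are about the same in the share of its change in bond order that Si4-H9 has made, the share of its change in bond order that S9-H9 has made, the charge on Si4 and the charge on H9, all at the transition state.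

Next comes S9 itself. What charge does this atom carry at the saddle point? The charge on S9 at the transition state of the ethyl member, -0.06 e, is more negative than that at the transition state of the 4-bromophenyl member, -0.03 e.

Where does each step end? The product in both members has sulfur bonded to the varied carbon and to a silicon with three hydrogens, and no formal charge remains. In the calculation, the reaction energy in electronic energy between the reactant and the product, each at its lowest located minimum at ωB97M-V/def2-TZVP//B3LYP-D3(BJ)/def2-SVP in the gas phase for the 4-bromophenyl member, -46.9 kcal/mol, is lower than that for the ethyl member, -43.5 kcal/mol.

How does the barrier look at the level of the geometries themselves? The barrier in electronic energy above the reactant at its lowest located minimum at B3LYP-D3(BJ)/def2-SVP in the gas phase for the ethyl member, 16.3 kcal/mol, is higher than that for the 4-bromophenyl member, 14.7 kcal/mol.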